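`[Rh+2:1]<-1<-2<-3<-4(<-[n:4]5c(-c6[cH:6]cc(cc6)N(C)C)c(C#N)c(O)nc5[NH:3]Cc5ccccc5)(<-[cH]5[cH]4[cH]1[cH]2[cH-]35)[O:2]C(=[O:5])C(C)(C)C>>[Rh+2:1]<-1<-2<-3<-4<-5([c:6]6c(ccc(c6)N(C)C)-c6[n:4]5c(nc(c6C#N)O)[NH:3]Cc5ccccc5)(<-[O:2]=C(C(C)(C)C)[OH:5])<-[cH]5[cH-]1[cH]4[cH]2[cH]35`

The drawing opens at the benzyl group, whose methylene carbon leads to the amino nitrogen bearing H3. That nitrogen sits on a pyrimidine ring, which also carries a hydroxy group, a cyano group and a dimethylaminophenyl ring whose ortho carbon C6 holds H6. The walk ends at the ring nitrogen N4, which lends electrons to Rh1. In the starting complex Rh1 carries cyclopentadienyl and pivalate. The change drawn is a metalation of an aromatic carbon by rhodium, with the proton passed to a bound carboxylate. By the drawing, Rh1-C6 and H6-O5 form, and C6-H6 breaks. At the start C6 touches Rh1, though the drawing shows no bond. The origin of energies and coordinates is a neural network potential named OrbMol v2.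

The forecaster, given a note on the starting form, the drawing and the kind of step and no number, judged the start well prepared: N4 already held the metal, the aryl ring had turned C6 and H6 toward it, and O5 pointed at H6, so much of the cost of approach had been paid before the counted minimum and the barrier looked modest. It reasoned that the cationic, electron-poor metal with its unsubstituted cyclopentadienyl ring was a strong electrophile and that the basic pivalate was a good internal base. It noted that the dimethylamino group sat meta to C6, gave little direct donation there, and pushed density toward the cyano-bearing ring, but it mistakenly held that this slightly weakened N4 as a donor and left the metal more electrophilic, when such a push would do the opposite. It allowed that H3 might hydrogen-bond to a carboxylate oxygen in the start and add a little to the barrier. For the product it weighed the strong metal-aryl bond in the new metallacycle and the acid kept on through O2 against the lost carboxylate bond and the charge separation, and it settled on slight exothermicity. It pictured a saddle fairly late in metal-carbon bonding, with C6-H6 clearly stretched and the proton still somewhat nearer carbon than O5.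

OrbMol v2 was fitted to ωB97M-V/def2-TZVPD, and a small network trained at that level on similar steps corrected its electronic energies. The complex carries one positive charge overall, and no counterion was included. Counting starts at the starting minimum, with gas-phase electronic energy. The calculation returns a barrier that comes to 9.6 kcal/mol. A single starting conformer underlies the barrier. For the barrier the forecast was 10.0 kcal/mol, 0.4 kcal/mol too high. The barrier is counted from the form with one free carboxylate arm, not from the chelate. Counted from the start, the final form is 11.3 kcal/mol lower. On end minus start the forecaster gave -3.0 kcal/mol, which is 8.3 kcal/mol too high. The second minimum then faces a barrier that comes to 20.9 kcal/mol for the way back. Electronic energies contain no zero-point energy, while a hydrogen moves in this step.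

Rh1-C6 is 2.50 Å in the first minimum, 2.20 Å at the transition state and 2.01 Å in the second minimum. The guess of 2.19 Å for Rh1-C6 at the transition state was 0.01 Å too short. C6-H6 passes from 1.09 Å in the first minimum to 1.30 Å in the transition structure. On C6-H6 at the transition state the forecaster offered 1.34 Å, which is 0.04 Å too long. At the transition state H6-O5 is 1.37 Å, in the second minimum 0.98 Å. The angle C6-H6-O5 measures 164° at the saddle. The new metallacycle contains Rh1, N4, C6 and the two carbons that join them. At the saddle point Rh1-N4 reads 2.08 Å; it is 2.11 Å in the first minimum and 2.08 Å in the second minimum. The angle N4-Rh1-C6 runs from 77° in the transition state to 78° in the second minimum. In the final drawing the pivalic acid stays on Rh1 through O2. In the first minimum Rh1-O2 is 2.03 Å, at the transition state 2.07 Å, in the second minimum 2.13 Å. The amino nitrogen carrying H3 sits on the carbon next to N4. At the saddle point H3···O2 is 2.0 Å; it is 2.0 Å in the first minimum and 2.5 Å in the second minimum. Only this step of the cycle was computed.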